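The azide `COC[N:2]=[N+:7]=[N-:8]` carries a methoxymethyl group on N2, with N7 and N8 beyond it. The alkyne `Fc1ccccc1[C:1]#[CH:5]` has a hydrogen on C5 and a fluorophenyl ring on C1, and the fluorine sits on the ring carbon next to the one joined to C1. The step as drawn is `COC[N:2]=[N+:7]=[N-:8].Fc1ccccc1[C:1]#[CH:5]>>COC[n:2]1[n:7][n:8][c:1](-c2ccccc2F)[cH:5]1`.

As drawn, from left to right, this step is a 1,3-dipolar cycloaddition of an azide to an alkyne.

The new bonds N2-C5 and N8-C1 form, and they close the ring of `COCn1cc(-c2ccccc2F)nn1`.

From the structures the forecaster reasoned that the azide would behave as an ordinary alkyl azide with no special activation. The aryl conjugation and the mild inductive pull of the fluorine were expected to help N8 attack C1 and to ease the climb against a plain alkyl alkyne. Two pi systems would still have to distort and align, and the forecaster judged the thermal step slow for that reason. The forecaster expected the step to release energy because two new sigma bonds would replace two pi bonds. The new ring and the conjugated aryl group should add further stabilisation.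

For the energies that follow, unless something else is named, an energy here is an electronic energy at ωB97M-V/def2-TZVP on geometries from B3LYP-D3(BJ)/def2-SVP in the gas phase and a barrier is counted from the separated molecules. The calculation places the saddle point at a barrier of 19.6 kcal/mol above the separated molecules, in electronic energy at ωB97M-V/def2-TZVP//B3LYP-D3(BJ)/def2-SVP in the gas phase. Concerning the height of this climb, the blind forecast of 22.0 kcal/mol for the barrier in electronic energy above the separated molecules at ωB97M-V/def2-TZVP//B3LYP-D3(BJ)/def2-SVP in the gas phase came out 2.4 kcal/mol too high.

The same saddle point has other values in other kinds of energy. Next in the series comes a barrier of 20.2 kcal/mol above the separated molecules, in electronic energy with zero-point energy at ωB97M-V/def2-TZVP//B3LYP-D3(BJ)/def2-SVP in the gas phase. Enthalpy brings a barrier of 19.9 kcal/mol above the separated molecules, in enthalpy at ωB97M-V/def2-TZVP//B3LYP-D3(BJ)/def2-SVP in the gas phase. The first free energy in the series is a barrier of 32.8 kcal/mol above the separated molecules, in free energy (harmonic, 1 atm) at ωB97M-V/def2-TZVP//B3LYP-D3(BJ)/def2-SVP in the gas phase. Treating the low modes after Grimme yields a barrier of 33.9 kcal/mol above the separated molecules, in free energy (low modes after Grimme, 1 atm) at ωB97M-V/def2-TZVP//B3LYP-D3(BJ)/def2-SVP in the gas phase.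

The standard state of a free energy is the reference at which every molecule is counted, and for dissolved molecules that reference is a concentration of a mole per litre. On that footing the calculation has a barrier of 32.0 kcal/mol above the separated molecules, in free energy (low modes after Grimme, 1 M) at ωB97M-V/def2-TZVP//B3LYP-D3(BJ)/def2-SVP in the gas phase. The harmonic counterpart stands at a barrier of 30.9 kcal/mol above the separated molecules, in free energy (harmonic, 1 M) at ωB97M-V/def2-TZVP//B3LYP-D3(BJ)/def2-SVP in the gas phase.

The zero of the count can also move, to the minimum at the reactant end of the path. From there the calculation has a barrier of 23.9 kcal/mol above the complex of the two partners, in electronic energy at ωB97M-V/def2-TZVP//B3LYP-D3(BJ)/def2-SVP in the gas phase. The free energy on the same zero comes to a barrier of 25.1 kcal/mol above the complex of the two partners, in free energy (low modes after Grimme, 1 M) at ωB97M-V/def2-TZVP//B3LYP-D3(BJ)/def2-SVP in the gas phase.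

How far apart do the two zeros lie? Counted from the complex of the two partners the barrier in electronic energy at B3LYP-D3(BJ)/def2-SVP in the gas phase is 6.2 kcal/mol higher than counted from the separated molecules. One caution: in a basis of this size each partner borrows the other's basis functions once the two are close, which lowers the complex and the transition state by a few kcal/mol against the separated molecules (basis-set superposition).

Where does the step lead? The path has a reaction energy of -71.0 kcal/mol between the minima at the two ends of the path, in electronic energy at ωB97M-V/def2-TZVP//B3LYP-D3(BJ)/def2-SVP in the gas phase. The geometry level gives a reaction energy of -69.5 kcal/mol between the minima at the two ends of the path, in electronic energy at B3LYP-D3(BJ)/def2-SVP in the gas phase. The step has a reaction energy of -77.0 kcal/mol between the separate, relaxed molecules of the two sides, in electronic energy at ωB97M-V/def2-TZVP//B3LYP-D3(BJ)/def2-SVP in the gas phase. The blind forecast of -62.0 kcal/mol for the reaction energy in electronic energy between the separate, relaxed molecules of the two sides at ωB97M-V/def2-TZVP//B3LYP-D3(BJ)/def2-SVP in the gas phase came out 15.0 kcal/mol too high.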